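Methane and an isocyanate. The forecaster's first thought was that methane would bring nothing to help. The forecaster reasoned that its carbon-hydrogen bond should be strong and unpolarised, and that its carbon should be a poor nucleophile. The forecaster pictured the isocyanate as the reactive partner. The forecaster thought that the ester group on nitrogen would make the central carbon more electrophilic, and that it would make the nitrogen a weaker base for the incoming hydrogen. The forecaster judged that these two effects should roughly cancel.

I stop and read the structures myself. The reactants are `COC(=O)[N:6]=[C:3]=O` and `[CH4:1]`. The product is `COC(=O)[NH:6][C:3](=O)[CH3:1]`. Between the two drawings C1-C3 forms. N6-H1 forms as well. C1-H1 breaks. N6-C3 is drawn double in the reactant and drops to a single bond in the product. The four reacting atoms, C1, H1, N6 and C3, make a ring of four at the saddle point. Good. That is the frame.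

Back to the forecast. The forecaster argued that a four-membered ring with a hydrogen shared between carbon and nitrogen would be costly to reach. It reasoned that the barrier should stand above those of ordinary polar additions, and that a stable amide product would not rescue it. On the hydrogen, the forecaster expected a place roughly between its old and its new partner. It thought the hydrogen should sit somewhat toward the nitrogen, because the carbon-carbon bond would have to be partly made before the nitrogen could accept it. With making and breaking both advanced, the forecaster concluded that the transition state should be central.

Now the geometry. I look at the ring, and the calculation gives lengths of 1.96 Å for C1-C3 and 1.35 Å for N6-H1 and 1.35 Å for C1-H1 at the transition state. I want to know what these lengths mean as bonding, and I fix the terms: charges are IAO charges and bond orders are Wiberg bond orders in the IAO basis, at B3LYP-D3(BJ)/def2-SVP on the data set's geometries. For the bond being given up, the calculation gives a bond order of 0.37 for C1-H1 at the transition state, and for the bond taking the hydrogen it gives a bond order of 0.35 for N6-H1. On how far each has come: C1-H1 has made 63% of its change in bond order, and N6-H1 has made 40% of its change in bond order. For the carbon-carbon bond: C1-C3 has made 46% of its change in bond order. Over the set: the three forming and breaking bonds have made 50% of their change in bond order on average. The calculation also gives a synchronicity of 0.87 at the transition state.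

The charges next. The calculation puts -0.62 e on C1 at the transition state and 0.32 e on H1. I note them and move to the energies.

The convention comes before any height: the level is B3LYP-D3/TZVP in the gas phase and the energies are given in electronic energy, unless something else is named; a barrier is counted from the separate reactants, each as the data set optimised it on its own. Bond orders and charges are ours, at B3LYP-D3(BJ)/def2-SVP on the geometries of the RGD1 data set; the energies are that set's own, at B3LYP-D3/TZVP; the set assigned the saddle point to this reaction with a trained classifier, and it reports no path followed from it at a DFT level. For the climb, the calculation gives a barrier in electronic energy at B3LYP-D3/TZVP in the gas phase (above the separate reactants, each as the data set optimised it on its own) that comes to 69.5 kcal/mol. For the two sides, it gives a reaction energy in electronic energy at B3LYP-D3/TZVP in the gas phase (between the molecules of the two sides, each as the data set optimised it on its own) that comes to -18.0 kcal/mol. For the way back, it gives an 87.5 kcal/mol reverse barrier in electronic energy at B3LYP-D3/TZVP in the gas phase (above the product as the data set optimised it on its own).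

Now I go item by item. On the barrier: the blind forecast of 60.0 kcal/mol for the barrier in electronic energy at B3LYP-D3/TZVP in the gas phase (above the separate reactants, each as the data set optimised it on its own) came out 9.5 kcal/mol too low. On the bond to nitrogen: the blind forecast of 1.35 Å for N6-H1 at the transition state came out exactly right, which counts as a hit. On the bond to carbon: the forecast of 1.40 Å for C1-H1 came out 0.05 Å too long, which counts as a hit. On the look of the saddle point: the blind forecast that the transition state would be central holds: the transition state is central.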